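`C[C:1](=[CH2:4])[CH-:6][N+:3]#[C:8]c1cccc([N+](=O)[O-])c1>>C[C:1]1=[CH:6][N:3]=[C:8](c2cccc([N+](=O)[O-])c2)[CH2:4]1`

`COC(=O)c1ccc([C:8]#[N+:3][CH-:6][C:1](C)=[CH2:4])cc1>>COC(=O)c1ccc([C:8]2=[N:3][CH:6]=[C:1](C)[CH2:4]2)cc1`

The two reactions drawn here belong to one class: read from left to right, each is a 1,5-electrocyclisation of a C-vinyl nitrile ylide.

One thing differs between the two structures: the aryl group on C8. The 3-nitrophenyl member carries a phenyl ring with a nitro group meta to the ring carbon attached to C8. The 4-(methoxycarbonyl)phenyl member carries a phenyl ring with a methyl ester group para to that carbon. C8 gains a bond in this reaction, so the changed group sits directly on a reacting atom, while the nitro and ester groups themselves are further off, out on the phenyl ring.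

Everything else is the same in both members. Reading along the chain: C8 is triple-bonded to N3, which has the formal plus charge. N3 is bonded to C6, a carbon with one hydrogen and the formal minus charge. C6 is bonded to C1, which holds a methyl group and a double bond to the methylene end, C4.

C8-C4 forms, and this new bond closes the ring. No bond breaks. C1-C4 drops to a single bond, C6-C1 rises to a double bond, and C8-N3 drops to a double bond.

Each product is neutral and has a five-membered ring containing one nitrogen. In it, C8 keeps its aryl group and is double-bonded to N3, C4 is the ring methylene, and C1 keeps its methyl group.

The kind of energy and the level stay the same throughout: electronic energy, at B3LYP-D3(BJ)/def2-SVP; each structure is the one optimised in the gas phase, with the solvent model added by a single-point calculation; two barriers that lie 1.0 kcal/mol or less apart count as too close to call; for either member a barrier is the height above the reactant at its lowest located minimum.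

The 3-nitrophenyl member's barrier stands at 11.2 kcal/mol and the 4-(methoxycarbonyl)phenyl member's at 12.6 kcal/mol in the gas phase: the 3-nitrophenyl member has the lower barrier, by 1.4 kcal/mol.

In a conductor-like polarizable continuum model of toluene the barrier is 11.2 kcal/mol for the 3-nitrophenyl member and 12.7 kcal/mol for the 4-(methoxycarbonyl)phenyl member: the 3-nitrophenyl member has the lower barrier, by 1.5 kcal/mol.

Set against the gas phase, the conductor-like model of toluene moves the 3-nitrophenyl member's barrier by 0.0 kcal/mol and the 4-(methoxycarbonyl)phenyl member's by +0.1 kcal/mol; the 4-(methoxycarbonyl)phenyl member's barrier less the 3-nitrophenyl member's makes a gap of +1.4 kcal/mol before the change and of +1.5 kcal/mol after, a move of 0.1 kcal/mol.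

Taking the counted pairs of the class together, 117 pairs of 104 reactions, by size, the median move is 0.2 kcal/mol for a barrier and 0.1 kcal/mol for a gap, and eight gaps of ten move by 0.3 kcal/mol or less; among the 58 pairs with a called gap in the gas phase the order is the same in the conductor-like model of toluene for 54, the other way round for none and too close to call for 4; this pair is among those counted.

For a further pair of this class, the gap in the conductor-like model of toluene is usually found within 0.3 kcal/mol of the gap in the gas phase; against a gap's 0.1 kcal/mol, a barrier's own median move is 0.2 kcal/mol: twice as much or more; none of these numbers says how accurate the continuum model is.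

With 0.1 kcal/mol, the move of this pair's gap lies within the allowance of 0.3 kcal/mol; and the order stands: the lower barrier is the 3-nitrophenyl member's in the gas phase and in the conductor-like model of toluene.

How often such an estimate holds was counted on some computed cases of the class; for further cases it may hold less often.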